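`O=[C:1]([N:7]=[N+:5]=[N-:3])[C:6]1(c2c(F)c(F)c(F)c(F)c2F)CCC1>>[N:3]#[N:5].O=[C:1]=[N:7][C:6]1(c2c(F)c(F)c(F)c(F)c2F)CCC1`

`O=[C:1]([N:7]=[N+:5]=[N-:3])[C:6]1(C2OCCO2)CCC1>>[N:3]#[N:5].O=[C:1]=[N:7][C:6]1(C2OCCO2)CCC1`

The two reactions shown share their class: either one, taken from left to right as drawn, is a Curtius rearrangement.

The single change between the two structures is the group on C6, a pentafluorophenyl group in the pentafluorophenyl member and a 1,3-dioxolan-2-yl group in the 1,3-dioxolan-2-yl member. In the pentafluorophenyl member, the attachment point is a carbon of a benzene ring that carries five fluorine atoms. In the 1,3-dioxolan-2-yl member, it is the carbon between the two oxygen atoms of a five-membered ring. The left-hand side of each reaction holds a single molecule, an azide built on a four-membered carbocycle. Within it, the ring carbon C6 carries the varied group and the carbonyl carbon C1, and C1 bears the azide chain N7, N5, N3, with a formal positive charge on N5 and a formal negative charge on N3. The right-hand side holds two molecules: dinitrogen, made up of N3 and N5, and an isocyanate attached to its ring through N7. One new bond appears, C6-N7. Two bonds break, C6-C1 and N7-N5. C1-N7 rises to a double bond, and N5-N3 rises to a triple bond. On the left-hand side, the varied group sits on C6, an atom whose bonds change, with C1 as its neighbour; on the right-hand side, it sits on C6 with N7 as its neighbour.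

Right-hand side less left-hand side, taken between the separate, relaxed molecules of the two sides: that is either member's reaction energy; gas phase and electronic energy are common to the four reaction energies; reactants and products keep the structures optimised at B3LYP-D3(BJ)/def2-SVP, at whichever level their energy is computed; lower means more negative or less positive, and a lower member is named only where the two differ by more than 1.0 kcal/mol. At B3LYP-D3(BJ)/def2-SVP the reaction energy of the pentafluorophenyl member is -43.3 kcal/mol and that of the 1,3-dioxolan-2-yl member -48.7 kcal/mol; the difference comes to 5.4 kcal/mol, and the lower value belongs to the 1,3-dioxolan-2-yl member. The reaction energies at B3LYP-D3(BJ)/def2-TZVP are -48.8 kcal/mol (the pentafluorophenyl member) and -53.6 kcal/mol (the 1,3-dioxolan-2-yl member), so that the 1,3-dioxolan-2-yl member lies 4.8 kcal/mol lower. The difference, the 1,3-dioxolan-2-yl member's reaction energy less the pentafluorophenyl member's, is what a formal exchange would cost or give: the 1,3-dioxolan-2-yl member's reaction forwards together with the pentafluorophenyl member's backwards. The step from B3LYP-D3(BJ)/def2-SVP to B3LYP-D3(BJ)/def2-TZVP changes the reaction energy of the pentafluorophenyl member by -5.5 kcal/mol and that of the 1,3-dioxolan-2-yl member by -4.9 kcal/mol: the difference goes from -5.4 kcal/mol to -4.8 kcal/mol, a change of 0.6 kcal/mol. Within the class (297 counted pairs from 203 reactions), signs aside, the median is 4.9 kcal/mol for a reaction energy's shift and 0.2 kcal/mol for a difference's change, and 0.5 kcal/mol bounds the change in eight pairs out of ten; for the 148 pairs that can be ranked at B3LYP-D3(BJ)/def2-SVP, the ranking at B3LYP-D3(BJ)/def2-TZVP is the same in 136, reversed in none and too close to call in 12; this pair is one of the pairs counted for the class. If a pair is a new one of this class, carry the difference at B3LYP-D3(BJ)/def2-SVP over unchanged; eight times out of ten the difference at B3LYP-D3(BJ)/def2-TZVP lies within 0.5 kcal/mol of that; the lower member stays the lower in 136 of 148 pairs that can be ranked; for a single reaction energy the median shift is 4.9 kcal/mol: at least twice a difference's 0.2 kcal/mol; whether either level is right in itself, these counts do not say. In this pair the difference changes by 0.6 kcal/mol, outside the rule's 0.5 kcal/mol; the 1,3-dioxolan-2-yl member stays the lower member, at B3LYP-D3(BJ)/def2-SVP and at B3LYP-D3(BJ)/def2-TZVP.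

How often such an estimate holds was counted on some computed cases of the class; for further cases it may hold less often.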